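A: The forecaster had this drawing: `[c:3]1(nc(n(Cc2ccc(cc2)F)c1-c1nc2c(cccc2)[nH]1)CCCC)[Cl:8].C[NH:1]C>>c1cccc2[nH]c(nc21)-c1[c:3]([NH+:1](C)C)nc(CCCC)n1Cc1ccc(F)cc1.[Cl-:8]`. It could also see which bonds change, with C3-N1 forming and C3-Cl8 breaking. It could see no number of the calculation.

B: What stands on the drawing?

A: The substrate carries a five-membered ring with two nitrogens. C3 bears the chlorine, and the neighbouring ring carbon bears a benzimidazole. A butyl group stands on the carbon between the two ring nitrogens, and a fluorobenzyl group stands on the ring nitrogen next to the benzimidazole-bearing carbon. The dimethylamine has N1 with two methyl groups and one hydrogen. On the right, N1 is bonded to C3, keeps that hydrogen and carries a positive formal charge, and the chlorine stands apart as chloride.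

A: What happens here is an attack of a neutral amine on a heteroaryl carbon that carries chlorine.

B: What did the forecaster make of that?

A: The forecaster reasoned that no base was on hand to take the proton from N1. It argued that charge would have to separate, with only the partners to stabilize it. It judged the ring a poor electrophile. It thought that the benzimidazole could accept only some of the density pushed into the ring. The forecaster assumed that bringing two molecules together would cost free energy too. It concluded that these three costs would all go into the barrier.

B: And the transition state?

A: The forecaster reasoned that the nitrogen would have to bond strongly before so poor a ring would release chloride. It expected C3-N1 to be well advanced at the saddle point. It expected C3-Cl8 to be clearly stretched, with substantial ionic character in the departing chloride.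

B: What stands behind the numbers?

A: The origin of both geometries and energies is OrbMol v2, a neural network potential.

A: The zero is the separated molecules, with gas-phase free energy (298 K and 1 atm, low modes treated after Grimme), save where noted.

B: How high is the step?

A: The calculation finds a barrier of 40.2 kcal/mol. The blind forecast of 46.0 kcal/mol for the barrier turned out 5.8 kcal/mol too high. The path was traced from one starting conformer.

B: What do the bond numbers mean here?

A: GFN2-xTB gave charges and Wiberg bond orders. The computed structure shows C3-N1 with a bond order of 0.46 at the transition state and C3-Cl8 with a bond order of 0.75.

B: Now the new bond.

A: Two computed distances frame it: a C3-N1 distance of 1.45 Å at the path's end and a C3-N1 distance of 1.82 Å at the saddle. The guess of 1.68 Å for C3-N1 lay 0.14 Å too short.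

B: And the bond to chlorine?

A: Here the computed structures have C3-Cl8 of length 1.72 Å at the reactant end and a C3-Cl8 distance of 1.94 Å at the saddle. The forecast of 2.25 Å for C3-Cl8 proved 0.31 Å too long. The potential aims to copy ωB97M-V in def2-TZVPD. One shift fitted to DFT on steps of this kind lowered the energy of the saddle point by three tenths of a kcal/mol.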